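Read the drawing with me, `C[C:9](=O)[CH:4](C)C.O[OH:3]>>C[CH2:4]C.C[C:9](=O)[O:3]O`, and begin with the groups: C9 is a carbonyl carbon with a methyl group on it, and its neighbour C4 bears two methyl groups and one hydrogen. A carbon-hydrogen bond forms, a carbon-oxygen bond forms, a carbon-carbon bond breaks and a hydrogen-oxygen bond breaks: this step and the other members of its class, steps that start from two molecules, taken from a public data set and computed anew, share this pattern of bonds. Membership goes by the changing bonds and by which of them share an atom, not by what else the molecules bear; the largest member has 10 non-hydrogen atoms. What are the two molecules here? `C[C:9](=O)[CH:4](C)C` is methyl isopropyl ketone, with C4 as the central carbon of the isopropyl group, and `O[OH:3]` is hydrogen peroxide. What does O3 bear as drawn? It bears H3 and the second oxygen of the peroxide link, and that oxygen carries the remaining hydrogen. Now, which bonds change, and between which atoms? On the ketone, C4-C9 breaks, parting the isopropyl carbon from the carbonyl carbon. On the peroxide, O3-H3 breaks. C4-H3 forms, and C9-O3 forms. Where do you find the ring? At the saddle point, C4, C9, O3 and H3 form a ring of four atoms. And what is new in the products? In `C[CH2:4]C`, propane, C4 now bears the former H3 beside its two methyl groups and its original hydrogen. In `C[C:9](=O)[O:3]O`, peracetic acid, C9 now bears O3, which links it to the second oxygen.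
One level throughout, B3LYP-D3(BJ)/def2-SVP, geometries and harmonic frequencies included; 298.15 K, ideal gases at 1 atm each; in this class two molecules meet at the saddle point; each barrier is taken from the separated molecules. Three terms lead from the electronic barrier to the free energy of activation: zero-point energy, thermal enthalpy, and minus the temperature times the entropy, each as a change. In free energy the barrier of this step reads 63.5 kcal/mol, in electronic energy 54.4 kcal/mol: they differ by the correction, +9.1 kcal/mol. Two molecules become one unit at the saddle point, so free motion turns into vibration: the entropy term alone comes to +11.7 kcal/mol. +7.8 kcal/mol is the median correction over 66 of the class's steps, and +6.5 kcal/mol to +9.8 kcal/mol holds four in five of them; the step told here lies inside that range. A margin of 2.0 kcal/mol around the electronic barrier plus 7.8 kcal/mol took in at least four in five of these steps: keep it for a further step. The rule's answer for this step is 62.2 kcal/mol, the calculated barrier 63.5 kcal/mol; they part by 1.3 kcal/mol: inside the margin. On the same geometries the more reliable ωB97M-V/def2-TZVP gives this step an electronic barrier of 63.6 kcal/mol.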